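`COC(=O)[C:3]1=[C:8](C2CC2)[CH2:7][S:6](=O)(=O)[CH2:4]1`

A: Start with the reactant: it holds a five-membered ring of one sulfur and four carbons, and a three-membered ring hangs off it as a cyclopropyl group.

B: Where do the groups sit?

A: C3 carries the methyl ester group and C8 the cyclopropyl group, and the drawn ring double bond joins those two carbons. S6 bears two oxygens and stands between two methylene carbons, C4 on the side of C3 and C7 on the side of C8.

B: So each methylene carbon has one carbon of the double bond as its neighbour?

A: Yes: C4 has C3, and C7 has C8. Here is the step as drawn: `COC(=O)[C:3]1=[C:8](C2CC2)[CH2:7][S:6](=O)(=O)[CH2:4]1>>COC(=O)[C:3]([C:8](C1CC1)=[CH2:7])=[CH2:4].O=[S:6]=O`.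

B: What class of step is that?

A: As drawn, from left to right, this step is a cheletropic loss of sulfur dioxide from a 3-sulfolene to a diene.

B: Read the bond changes off the drawing.

A: C7-S6 and C4-S6 break. S6 leaves with its two oxygens as a molecule of its own. C7-C8 rises to a double bond, C3-C4 rises to a double bond, and C8-C3 drops to a single bond.

B: And the substituents?

A: The ester group stays on C3 and the cyclopropyl group stays on C8. None of their bonds stands among those that change. C4 and C7 become the methylene ends of the diene.

B: Then what is open? Where on the path does the transition state lie, and how high is it? With two bonds to one sulfur, do C7-S6 and C4-S6 change together or one after the other?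

A: I propose we walk the path from the reactant end and watch those two bonds. Energies are given in electronic energy at B3LYP-D3(BJ)/def2-SVP in the gas phase, unless something else is named, and a barrier is counted from the minimum at the reactant end of the path. Charges are IAO charges and bond orders are Wiberg bond orders in the IAO basis.

B: Fine. What do the two sulfur bonds look like at the opening of the stretch?

A: 1% into the stretch of the path in which the bonds change, the electronic energy at B3LYP-D3(BJ)/def2-SVP in the gas phase stands at 6.3 kcal/mol above the minimum at the reactant end of the path; C7-S6 is 1.85 Å long (bond order 0.72), C4-S6 is 1.89 Å long (0.70).

B: Where is the top of the climb?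

A: The transition state lies at 54% of the stretch of the path in which the bonds change, and judged by how far the bond changes have come, the transition state is central. The path runs in one stage.

B: How high is that top?

A: The calculation gives a barrier in electronic energy above the minimum at the reactant end of the path at B3LYP-D3(BJ)/def2-SVP in the gas phase that comes to 23.0 kcal/mol. Right beside it stands a barrier in electronic energy above the minimum at the reactant end of the path at ωB97M-V/def2-TZVP//B3LYP-D3(BJ)/def2-SVP in the gas phase that comes to 37.7 kcal/mol.

B: Back to the ring. Do C7-S6 and C4-S6 change together or one after the other?

A: C4-S6 reaches half of its change at 42% of the stretch of the path in which the bonds change. C7-S6 reaches half of its change at 57% of that stretch. At the transition state, C4-S6 is further along than C7-S6.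

B: What should we look at next?

A: The same pair of sulfur bonds, at the final point of the stretch. 99% into the stretch of the path in which the bonds change, the electronic energy at B3LYP-D3(BJ)/def2-SVP in the gas phase stands at 14.0 kcal/mol above the minimum at the reactant end of the path; C7-S6 is 2.70 Å long (bond order 0.10), C4-S6 is 2.96 Å long (0.03). At 99% of that stretch the path is not yet at its end: the energy there lies 7.0 kcal/mol above the minimum at the product end of the path. The step shows a reaction energy of 7.0 kcal/mol in electronic energy between the minima at the two ends of the path at B3LYP-D3(BJ)/def2-SVP in the gas phase. The def2-SVP basis is too small for the bonds of oxidised sulfur. With the geometries unchanged, a better level, ωB97M-V/def2-TZVP, gives this step a reaction energy of +18.9 kcal/mol.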